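What could the forecaster see, and what could it not? The forecaster saw the structures and the bonds that change, and it saw no number of the calculation. The reaction as drawn is `C[C@H]([C:4]#[CH:6])[O:7][CH:9]=O>>C[C@@H]1/[C:4](=[CH:6]/[CH:9]=O)[O:7]1`.

Start with what the drawing settles. In the reactant O7 links the formyl carbon C9 to the carbon that bears the methyl group, and that carbon also bears the alkyne, with C4 as its inner carbon and C6 as its end. In the product C9 sits on C6 as an aldehyde group. O7, C4 and the carbon bearing the methyl group make a ring of three atoms. C9-C6 and O7-C4 form, and O7-C9 breaks. C4-C6 is drawn triple in the reactant and double in the product.

What could be reasoned from that alone? The forecaster judged the step to be unfavourable. It reasoned that the ester linkage would be given up, that a three-membered ring would have to close, and that no catalyst would help. The forecaster guessed a figure for the barrier on that account. A step climbing to such a product should pass a late transition state that looks like the product. The forecaster concluded that both forming bonds would already be short there. The forecaster reasoned that C9-C6 would stay the longer of the two because the linear alkyne end would have to bend. O7-C4 was thought to be the shorter because O7 would start out attached to the neighbouring carbon. The forecaster guessed a length for each bond.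

Now each of these can be checked in turn. How high is the climb? The terms of the count have to be fixed: barriers are counted from the minimum at the reactant end of the path; unless something else is named they are given in electronic energy, in the gas phase, at ωB97M-V/def2-TZVP//B3LYP-D3(BJ)/def2-SVP. The calculation arrives at a 75.0 kcal/mol barrier in electronic energy above the minimum at the reactant end of the path at ωB97M-V/def2-TZVP//B3LYP-D3(BJ)/def2-SVP in the gas phase. The blind forecast of 54.0 kcal/mol for the barrier in electronic energy above the minimum at the reactant end of the path at ωB97M-V/def2-TZVP//B3LYP-D3(BJ)/def2-SVP in the gas phase lies 21.0 kcal/mol under the calculated value. What separates the two ends of the path? The step closes with a reaction energy in electronic energy between the minima at the two ends of the path at ωB97M-V/def2-TZVP//B3LYP-D3(BJ)/def2-SVP in the gas phase that comes to 7.2 kcal/mol.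

Next comes the geometry, and the new carbon-carbon bond is the one to inspect. What has to be known is where it stands at the saddle point, set beside its value in the finished molecule. The calculation has C9-C6 measuring 1.47 Å at the product end of the path, beside C9-C6 measuring 1.75 Å at the transition state. The forecast of 2.05 Å for C9-C6 is 0.30 Å longer than the calculated value. The same question goes to the new carbon-oxygen bond. Here the optimised structures have O7-C4 measuring 1.33 Å at the product end of the path, beside O7-C4 measuring 2.10 Å at the transition state. The forecast of 1.95 Å for O7-C4 is 0.15 Å shorter than the calculated value and counts as a hit. But the guess that C9-C6 would be the longer forming bond and O7-C4 the shorter does not hold: at the transition state the order is the reverse. The bond that breaks needs the same two points, taken from the other end of the path. It starts with O7-C9 measuring 1.34 Å at the reactant end of the path, beside O7-C9 measuring 1.93 Å at the transition state. Can the two distances at the oxygen be set side by side? O7-C9 at the transition state, 1.93 Å, is shorter than O7-C4, 2.10 Å.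

How far has each bond come? A second measure is needed, and charges are IAO charges and bond orders are Wiberg bond orders in the IAO basis, at B3LYP-D3(BJ)/def2-SVP. The saddle point has a bond order of 0.57 for C9-C6 at the transition state, a bond order of 0.23 for O7-C4 and a bond order of 0.39 for O7-C9. The alkyne link carries a bond order of 2.26 for C4-C6.

What do the atoms carry on the way? The oxygen is the natural one to ask about, and the calculation has O7 with a charge of -0.34 e at the reactant end of the path, beside O7 with a charge of -0.53 e at the transition state. For the alkyne carbon that receives the oxygen, the pair is C4 with a charge of -0.04 e at the reactant end of the path and C4 with a charge of 0.12 e at the transition state. The formyl carbon has C9 with a charge of 0.40 e at the reactant end of the path, beside C9 with a charge of 0.34 e at the transition state. The alkyne end has C6 with a charge of -0.20 e at the reactant end of the path, beside C6 with a charge of -0.22 e at the transition state.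

What motion carries the molecule across the saddle point? The structure has a single imaginary frequency of 575i cm-1. Which bonds stretch in that motion? Of the stretching of the three forming and breaking bonds in the imaginary mode, C9-C6 makes up 52%. Of the stretching of the three forming and breaking bonds in the imaginary mode, O7-C9 makes up 43%. Of the stretching of the three forming and breaking bonds in the imaginary mode, O7-C4 makes up 4%.

One question remains: where on the path does the saddle point stand? The measure to use is the share of each change in bond order already made. C9-C6 stands at 52% of its change in bond order at the transition state, and O7-C4 stands at 19% of its change in bond order. O7-C9 stands at 65% of its change in bond order. As for the sequence, along the path O7-C4 lags behind C9-C6, and along the path O7-C9 changes before O7-C4. On average the three forming and breaking bonds stand at 46% of their change in bond order at the transition state. The blind forecast that the transition state would be late does not hold: the saddle point is central.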